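I start with what is drawn. In `CC(C)(C)/[CH:6]=[CH:1]/[CH2:4][N:7]=[N+:8]=[N-:3]` a tert-butyl group sits on C6, one end of the double bond C1-C6. The other alkene carbon, C1, is joined to the methylene carbon C4. C4 carries the azide through N7, and the chain runs on through N8 to the terminal N3. In `COC(=O)c1ccc(/[CH:6]=[CH:1]/[CH2:4][N:7]=[N+:8]=[N-:3])cc1` the position on C6 carries a 4-(methoxycarbonyl)phenyl group instead. I find nothing else changed between the two.

Now the bonds. N3-C6 forms and N7-C4 breaks. C4-C1 rises to a double bond and C1-C6 drops to a single bond. The azide ends up on C6, as in `C=C[C@@H](N=[N+]=[N-])C(C)(C)C` and `C=C[C@@H](N=[N+]=[N-])c1ccc(C(=O)OC)cc1`. So the varied group stands directly on an atom that gains a bond, and the bond that breaks lies at the other end of the allyl unit.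

That gives me my questions. What does the swap do to the barrier? Which of the two bonds responds at the transition state? Where does each reaction end?

I take the barrier now, and I fix my terms: energies are given in electronic energy at ωB97M-V/def2-TZVP//B3LYP-D3(BJ)/def2-SVP in the gas phase, unless something else is named, and a barrier is counted from the reactant at its lowest located minimum. From the tert-butyl member to the 4-(methoxycarbonyl)phenyl member the barrier in electronic energy above the reactant at its lowest located minimum at ωB97M-V/def2-TZVP//B3LYP-D3(BJ)/def2-SVP in the gas phase goes up by 1.9 kcal/mol, from 26.3 kcal/mol to 28.2 kcal/mol.

Next I open up each transition state, one bond at a time. For this step, charges are IAO charges and bond orders are Wiberg bond orders in the IAO basis, at B3LYP-D3(BJ)/def2-SVP. The varied group sits on C6. The bond I ask about now is N3-C6, and with it the charges on the reacting atoms. How far has that bond come in each member, and how do those charges compare? The two members are about the same in the share of its change in bond order that N3-C6 has made, the charge on N3, the charge on N7, the charge on C4 and the charge on C6, all at the transition state.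

I move along the chain to N7-C4. How far has this bond gone in each member? In the calculation, the share of its change in bond order that N7-C4 has made at the transition state of the 4-(methoxycarbonyl)phenyl member, 71%, is larger than that at the transition state of the tert-butyl member, 64%.

Now I look inside each member separately. Which of the two bonds has come further? For the first member, N7-C4 is further along than N3-C6 at the transition state of the tert-butyl member. I check the second member the same way: at the transition state of the 4-(methoxycarbonyl)phenyl member, N7-C4 is further along than N3-C6.

Where on the path does each saddle point sit? The transition state is central in both members.

I turn to the far side of the step. Where does each reaction end? The reaction energy in electronic energy between the separate, relaxed molecules of the two sides at ωB97M-V/def2-TZVP//B3LYP-D3(BJ)/def2-SVP in the gas phase for the 4-(methoxycarbonyl)phenyl member, 2.6 kcal/mol, is higher than that for the tert-butyl member, -0.3 kcal/mol.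

I have one thing left to set beside the first pair of barriers, and that is the pair from the method that built the geometries. The barrier in electronic energy above the reactant at its lowest located minimum at B3LYP-D3(BJ)/def2-SVP in the gas phase for the tert-butyl member, 23.5 kcal/mol, is lower than that for the 4-(methoxycarbonyl)phenyl member, 25.7 kcal/mol.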